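Start with the groups you can read off the drawing: `[H]/N=[C:3](\[C:4](=C)O)[NH2:2]>>N=[C:3]=[NH:2].C=[CH:4]O`. On the left you have one molecule, an amidine. Its central carbon, C3, bears three neighbours: an unlabelled imine nitrogen with its one hydrogen, the amino nitrogen N2, and C4. N2 carries two hydrogens, and one of them is named H2. C4 is an enol carbon: it bears a hydroxyl group and a methylene end, joined to it by a double bond, and it has no hydrogen of its own. What is called its class here: steps of two public data sets, computed anew, whose bonds form, break and change in order between the same elements and in the same pattern as this one's.

What has to change to turn one molecule into two? Look at C3 and C4. The bond between them is absent on the right, so C3-C4 breaks and the molecule comes apart there. Now count the hydrogens on N2: two on the left, one on the right. N2-H2 breaks. Where does H2 end up? On C4, which had none, so C4-H2 forms. That makes one bond formed and two broken in this step, and C3-N2 rises to a double bond. What about the other groups? The imine nitrogen stays on C3, and the hydroxyl group and the methylene end stay on C4, all as drawn. And the reacting atoms at the saddle point? There N2, C3, C4 and H2 form a ring of four atoms. What comes off? On one side stands the parent carbodiimide, where C3 bears two nitrogens, each by a double bond and each with one hydrogen. On the other stands vinyl alcohol, where C4 now bears the former H2.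

On geometries from B3LYP-D3(BJ)/def2-SVP throughout: electronic energies in the gas phase, with barriers from the minimum at the reactant end of the path. The barrier of this step: 88.0 kcal/mol at B3LYP/def2-SVP; 88.3 kcal/mol at B3LYP-D3(BJ)/def2-SVP; the move, +0.3 kcal/mol. For that change the class's median is 0.0 kcal/mol over 175 steps computed alike; eight of ten lie between -0.5 kcal/mol and +0.6 kcal/mol; this step lies inside that span. Between B3LYP/def2-SVP and B3LYP-D3(BJ)/def2-SVP the class's median move is small, 0.0 kcal/mol: on a next step of this class computed alike it is the allowance that counts: 0.6 kcal/mol around the barrier at B3LYP/def2-SVP with the median added, as in eight of ten or more of these steps. This step's own sum, 88.0 kcal/mol, misses its barrier at B3LYP-D3(BJ)/def2-SVP by 0.3 kcal/mol: within the allowance; without the median added the miss is 0.3 kcal/mol; this step is itself among the 175 steps counted.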